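Hydrogen is the only substituent on the boron and on the nitrogen of `[BH3-][NH3+]`, and in `C=NC` a methyl group sits on the nitrogen while the carbon is a methylene end. With its reacting atoms labelled, the step is `[BH3-:3][NH3+:1].C[N:6]=[CH2:8]>>[BH2:3][NH2:1].C[NH:6][CH3:8]`. The step drawn here, read from left to right, is a transfer of two hydrogens from an amine borane to an imine. In the amine borane, B3 and N1 are joined by a single bond, B3 carries a formal negative charge and N1 a formal positive one, and each of the two atoms bears three hydrogens. One hydrogen on each atom reacts: H3 on B3 and H1 on N1. The other two on each atom appear unchanged on the right-hand side. In the imine, N6 and C8 are joined by a double bond, N6 bears the methyl group, and C8 bears two hydrogens, neither of which reacts. The methyl group on N6 is a bystander in the drawn change: none of its bonds stands among those that change. On the amine borane side, the B3-H3 bond breaks and the H1-N1 bond breaks. On the imine side, C8-N6 drops to a single bond. H3 passes from boron to carbon, and H1 from one nitrogen to the other. The new bonds are H3-C8 and H1-N6: in `C[NH:6][CH3:8]`, C8 is now a methyl carbon with three hydrogens and N6 bears the former H1 and two methyl groups, and in `[BH2:3][NH2:1]`, B3 and N1 each bear two hydrogens and neither bears a formal charge. The B3-N1 bond is drawn single on both sides. The geometries come from B3LYP-D3(BJ)/def2-SVP; the barriers, electronic energies in the gas phase, count from the separated molecules. At B3LYP-D3(BJ)/def2-SVP this step's barrier is 4.1 kcal/mol, at B3LYP-D3(BJ)/def2-TZVP 8.6 kcal/mol: a move by +4.5 kcal/mol. Of its class 44 steps are computed alike: for them that move has a median of +4.4 kcal/mol, and eight of ten lie between +4.1 kcal/mol and +5.1 kcal/mol: this step lies inside that span. Add the class's median to a barrier at B3LYP-D3(BJ)/def2-SVP: in eight of ten or more of these steps the sum lay within 0.7 kcal/mol of the barrier at B3LYP-D3(BJ)/def2-TZVP; on a next step of the class allow for as much. For this step the sum is 8.5 kcal/mol and the barrier at B3LYP-D3(BJ)/def2-TZVP 8.6 kcal/mol: 0.1 kcal/mol apart, within the allowance.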